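In `C[C@]1([N+](=O)[O-])C[C@@H:1]2[N:7]=[N:6][C@@:3]1(C)[N:8]=[N:9]2>>C[C@]1([N+](=O)[O-])C[CH:1]=[N:7][N:6]=[C:3]1C.[N:9]#[N:8]`, what happens to C3-N8 and N9-C1, and what takes their place on the product side?

The step drawn here, read from left to right, is a retro-Diels-Alder loss of dinitrogen from the bicyclic adduct of an azine and an alkene. Two bonds break, C3-N8 and N9-C1. No pair of atoms that stands apart on the left is joined on the right. The left side is one molecule, `C[C@]1([N+](=O)[O-])C[C@H:1]2[N:9]=[N:8][C@:3]1(C)[N:6]=[N:7]2`, a bicycle with C1 and C3 as its bridgeheads. Three bridges of two atoms each link them. In one bridge N7 is doubly bonded to N6, with N7 on C1 and N6 on C3. In the second, N9 is doubly bonded to N8, with N9 on C1 and N8 on C3. The third is a methylene on C1 and, on C3, a ring carbon that bears a methyl group and a nitro group. C1 itself carries a hydrogen, and C3 carries a methyl group. The right side is two molecules. One is dinitrogen, `[N:9]#[N:8]`, made of N8 and N9, and N8-N9 rises to a triple bond. The other is `C[C:3]1=[N:6][N:7]=[CH:1]C[C@]1(C)[N+](=O)[O-]`, with one ring of six atoms. In it C3-N6 rises to a double bond, C1-N7 rises to a double bond, and N7-N6 drops to a single bond.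

Each reaction energy is taken between the separate, relaxed molecules of the two sides; only the level of the energy changes: the geometries are those of B3LYP-D3(BJ)/def2-SVP; all energies are electronic energies in the gas phase. For this step the calculation gives a reaction energy of -40.6 kcal/mol at B3LYP/def2-SVP and of -35.0 kcal/mol at B3LYP-D3(BJ)/def2-SVP: a shift of +5.6 kcal/mol. Over 538 counted steps of this class, the shift has its median at +5.4 kcal/mol; +4.8 kcal/mol to +5.9 kcal/mol holds eight of ten; this step is among those counted and lies inside that span. Given a further step of the class, its reaction energy at B3LYP/def2-SVP plus 5.4 kcal/mol stands for the one at B3LYP-D3(BJ)/def2-SVP; the margin is 0.6 kcal/mol, that span's farthest reach from its median; it is the shift's spread that the margin measures: how near either level comes to the true value is another matter. Worked on this step, -40.6 kcal/mol plus 5.4 kcal/mol makes -35.2 kcal/mol, against -35.0 kcal/mol at B3LYP-D3(BJ)/def2-SVP; 0.2 kcal/mol apart, inside the margin.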